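Let us put the two reactants on the board and read them as drawn. The imine is `[H]/[N:1]=[CH:6]\[CH3:4]`: its carbon C6 carries a methyl group, whose carbon is C4, one hydrogen, and a double bond to N1, which bears a hydrogen of its own. The partner is `O=[C:7]=[NH:11]`, a cumulene in which C7 sits between an oxygen and the nitrogen N11.

From this pair we draw two channels. Channel 2 is `O=[C:7]=[NH:11].[H]/[N:1]=[CH:6]\[CH3:4]>>O=[C:7]([NH2:11])[NH:1][CH:6]=[CH2:4]`. Here N1-C7 forms, N11-H4 forms and C4-H4 breaks. Comparing the drawings, C6-C4 rises to a double bond, while N1-C6 drops to a single bond and C7-N11 drops to a single bond. The reacting atoms H4, C4, C6, N1, C7 and N11 make a ring of six at the transition state, and the product is `C=CNC(N)=O`.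

Channel 1 uses the other hydrogen, the one on C6 itself: `[H]/N=[CH:6]\C.N=[C:7]=[O:10]>>[H]/N=[CH:7]/[O:10]/[C:6](C)=N/[H]`. Now H6-C7 forms, C6-O10 forms and C6-H6 breaks, and C7-O10 drops to a single bond. The ring of reacting atoms at this transition state has four members, C6, H6, C7 and O10, and the product is `[H]/N=C/O/C(C)=N/[H]`.

What would one say with only these drawings in hand? The forecaster reasoned that C7 should be the electrophilic centre of the cumulene. It reasoned that the lone pair on the imine nitrogen would be its natural partner. The forecaster argued that channel 2 uses this pairing, and that its ring of six would let the changes go on with little angular penalty. The forecaster thought that the methyl hydrogen would be reluctant to leave as a proton, and it expected the donor and acceptor match to compensate for that. For channel 1 the forecaster pictured a hydride leaving a carbon that it judged poor in electrons. It expected the tight ring and the oxygen as the weaker nucleophilic end to make the barrier of channel 1 the higher of the two.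

Before any energy, our convention: unless something else is named, an energy here is an electronic energy at B3LYP-D3/TZVP in the gas phase, and a barrier is counted from the separate reactants, each as the data set optimised it on its own. The energies are the RGD1 data set's own, at B3LYP-D3/TZVP; the set assigned each saddle point to its reaction with a trained classifier and reports no path followed from any of them at a DFT level; bond orders and charges are ours, at B3LYP-D3(BJ)/def2-SVP on the data set's geometries. On which of the two barriers is which, the blind forecast that channel 2 would have the lower barrier holds: the barrier in electronic energy at B3LYP-D3/TZVP in the gas phase (above the separate reactants, each as the data set optimised it on its own) on channel 1, 66.3 kcal/mol, is higher than that on channel 2, 42.6 kcal/mol. The blind forecast of 14.0 kcal/mol for the gap by which channel 2 would lie below the other, both barriers taken in electronic energy at B3LYP-D3/TZVP in the gas phase (above the separate reactants, each as the data set optimised it on its own), came out 9.7 kcal/mol too small.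

We write the difference on the board once: the barrier in electronic energy at B3LYP-D3/TZVP in the gas phase (above the separate reactants, each as the data set optimised it on its own) of channel 2 lies 23.7 kcal/mol below that of channel 1. No winner is named among these channels: the data set holds further channels from this reactant that are not told here.

The two product sides are next: the reaction energy in electronic energy at B3LYP-D3/TZVP in the gas phase (between the molecules of the two sides, each as the data set optimised it on its own) on channel 1, 4.2 kcal/mol, is higher than that on channel 2, -18.9 kcal/mol.

Now the saddle points themselves. A word on the measure we use: the bond orders are of Wiberg's kind, in the IAO basis, at B3LYP-D3(BJ)/def2-SVP on the data set's geometries. In the ring of six, N1-C7 has made 36% of its change in bond order at the transition state of channel 2, N11-H4 has made 46% of its change in bond order, and C4-H4 has made 55% of its change in bond order. In the ring of four, C6-H6 has made 77% of its change in bond order at the transition state of channel 1, H6-C7 has made 68% of its change in bond order, and C6-O10 has made 20% of its change in bond order. For the new bond to oxygen we can say two things: at the transition state of channel 1, C6-O10 is less advanced than H6-C7, and at the transition state of channel 1, C6-H6 is further along than C6-O10.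

How evenly are the changes spread in each ring? The synchronicity at the transition state of channel 1, 0.69, is smaller than that at the transition state of channel 2, 0.90. On the averages, the mean share of their change in bond order that the three forming and breaking bonds have made at the transition state of channel 1, 55%, is larger than that at the transition state of channel 2, 46%. As to where each saddle point stands between its two sides, the transition state is central in both channels.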